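`C[C:2](F)=[C:9]=O.C[C:5]1=[CH:8]C1`

Two bonds have to be made here, C2-C5 and C9-C8, and you can read them off this reaction: `C[C:2](F)=[C:9]=O.C[C:5]1=[CH:8]C1>>C[C@:2]1(F)[C:9](=O)[C@H:8]2C[C@@:5]12C`. As drawn, from left to right, this step is a [2+2] cycloaddition of a ketene with an alkene to a cyclobutanone. What stands on the left? One molecule is the ketene `C[C:2](F)=[C:9]=O`: C2 carries a methyl group and a fluorine and is double-bonded to C9, and C9 is double-bonded to oxygen. The other is the cyclopropene `C[C:5]1=[CH:8]C1`: C5 carries a methyl group, C8 carries one hydrogen, the double bond C8-C5 joins them, and a methylene carbon closes the three-membered ring. And on the right? The product `C[C@:2]1(F)[C:9](=O)[C@H:8]2C[C@:5]21C` has a four-membered ring of C2, C9, C8 and C5, with a ketone carbonyl at C9. The methylene carbon is bonded to both C8 and C5, and this three-membered ring shares the C8-C5 bond with the four-membered ring. Which bonds are gone? The two double bonds: C2-C9 drops to a single bond, and C8-C5 drops to a single bond. Both levels are run on one set of geometries, from B3LYP-D3(BJ)/def2-SVP; reaction energies are differences between the separate, relaxed molecules of the two sides; the energies are electronic, in the gas phase. From B3LYP/def2-SVP to B3LYP-D3(BJ)/def2-SVP this step's reaction energy goes from -61.4 kcal/mol to -68.0 kcal/mol, a shift of -6.6 kcal/mol. Among the 85 steps counted for this class, the same change of level shifts the reaction energy by -6.2 kcal/mol in the median, by -7.5 kcal/mol to -5.0 kcal/mol in eight of ten; among those counted, this step lies inside that span. As to a further step of the class, its reaction energy at B3LYP/def2-SVP less 6.2 kcal/mol stands for the one at B3LYP-D3(BJ)/def2-SVP, with a margin of 1.3 kcal/mol (how far that span reaches from its median); what the margin covers is the shift's spread among the counted steps, not the error of either level. This step by the rule: -61.4 kcal/mol less 6.2 kcal/mol comes to -67.6 kcal/mol; the calculation at B3LYP-D3(BJ)/def2-SVP has -68.0 kcal/mol, a gap of 0.4 kcal/mol, inside the margin.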